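All the forecaster could see was the structures and the bonds that change; no energy and no length from the calculation reached it. The reaction as drawn is `COc1c(c2c(cc(O)cc2O)oc1-c1cc2[c:7]([cH:2][cH:9]1)O[C@H](COC)[C@@H](c1ccc(O)c(OC)c1)O2)=O.[CH3:8]>>C(OC)[C@H]1O[C:7]2C(O[C@@H]1c1cc(c(O)cc1)OC)=CC(c1c(c(=O)c3c(O)cc(O)cc3o1)OC)=[CH:9][C@@H:2]2[CH3:8]`. The change drawn is an addition of a small carbon radical to a carbon of a six-membered aromatic ring. A chemist reads the drawing like this: the one new bond is C2-C8, between the carbon of the methyl radical and ring carbon C2, which bears a hydrogen and sits between C7 and C9. In the product as drawn, C7-C2 and C2-C9 drop to single bonds, and the unpaired electron is on C7.

The forecaster reasoned that the ring would have to give up part of its aromatic stabilisation before the new bond gave much back. The step should then release energy and have a real barrier all the same. The forecaster judged that polar effects should be weak for a small methyl radical. The barrier was expected to stay close to that of addition to plain benzene. The forecaster thought that the oxygen on C7 would give the adjacent spin slight extra stabilisation. It assumed that the large substituent on the ring would act only through a mild inductive effect. Dispersion with the incoming methyl should lower the transition state slightly. The forecaster concluded that the barrier would sit a little below the benzene case. It also expected C2-C8 to be long at the transition state, since the step should release energy.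

Now the calculation. Barriers count from the separate molecules, as gas-phase electronic energy. The structures and energies come from OrbMol v2 (a neural network potential).

The overall balance of the step is a -16.3 kcal/mol reaction energy between the separated, relaxed molecules of both sides. For the climb itself, the computation gives a 9.2 kcal/mol barrier. The blind forecast of 8.0 kcal/mol for the barrier was 1.2 kcal/mol too low. One starting conformer lies behind the barrier.

Next come the two ring bonds at C2. The substrate has C7-C2 at 1.39 Å in the path's first minimum and C2-C9 measuring 1.38 Å at the path's reactant end. The transition state has C7-C2 of length 1.41 Å in the transition state and C2-C9 measuring 1.41 Å in the transition structure. The product has a C7-C2 length of 1.49 Å in the path's last minimum and C2-C9 measuring 1.50 Å at the product end of the path.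

That leaves the new bond. The product shows C2-C8 measuring 1.54 Å in the path's last minimum. The optimised saddle point has C2-C8 of length 2.17 Å in the transition state. The guess of 2.29 Å for C2-C8 turned out 0.12 Å too long. The potential approximates ωB97M-V in def2-TZVPD. A fit to DFT on related steps raised the energy of the separated reactants by four tenths of a kcal/mol.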